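`Br[c:2]1o[cH:1][cH:9][cH:4]1.N/C(=[O+]\[B-](F)(F)F)[CH:3]=[CH2:5]`

I start with the bonds. C2-C5 forms. C1-C3 forms. Those are the two new bonds between the furan `Br[c:2]1[cH:4][cH:9][cH:1]o1` and the boron-bound acrylamide `[CH2:5]=[CH:3]/C(N)=[O+]/[B-](F)(F)F`. Inside the furan, C2-C4 drops to a single bond and C9-C1 drops to a single bond. Between them, C4-C9 rises to a double bond. On the alkene side, C5-C3 drops to a single bond. I write the whole change down as `Br[c:2]1o[cH:1][cH:9][cH:4]1.N/C(=[O+]\[B-](F)(F)F)[CH:3]=[CH2:5]>>N/C(=[O+]\[B-](F)(F)F)[C@H:3]1[C@@H:1]2O[C@@:2](Br)([CH:4]=[CH:9]2)[CH2:5]1`. The reacting atoms close a ring of six atoms at the transition state, and its shape is endo, with the amide carbonyl group s-cis to the reacting C5-C3 double bond, and with boron anti. C2 carries the bromine and ends up as a bridgehead next to the ring oxygen. C3 carries the amide carbon. The product is `N/C(=[O+]\[B-](F)(F)F)[C@@H]1C[C@]2(Br)C=C[C@H]1O2`.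

Now the real question. How high is the barrier? And which number do I mean when I say that? I fix a convention and stick to it: unless something else is named, an energy here is an electronic energy at ωB97M-V/def2-TZVP on geometries from B3LYP-D3(BJ)/def2-SVP in the gas phase, and a barrier is counted from the separated molecules. With that fixed, the saddle point shows a barrier of 11.5 kcal/mol in electronic energy above the separated molecules at ωB97M-V/def2-TZVP//B3LYP-D3(BJ)/def2-SVP in the gas phase.

That is the bare number. What does the kind of energy do to it? I go one kind at a time. Zero-point energy is the vibrational energy that a molecule keeps even in its lowest state. With it included, I get a barrier of 12.7 kcal/mol in electronic energy with zero-point energy above the separated molecules at ωB97M-V/def2-TZVP//B3LYP-D3(BJ)/def2-SVP in the gas phase. Next the enthalpy. Here the calculation finds a barrier of 12.0 kcal/mol in enthalpy above the separated molecules at ωB97M-V/def2-TZVP//B3LYP-D3(BJ)/def2-SVP in the gas phase. Then the free energy, which for the same saddle point is a barrier of 26.7 kcal/mol in free energy (harmonic, 1 atm) above the separated molecules at ωB97M-V/def2-TZVP//B3LYP-D3(BJ)/def2-SVP in the gas phase. As a shift, going from electronic energy to free energy (harmonic, 1 atm) at B3LYP-D3(BJ)/def2-SVP in the gas phase raises the barrier, counted from the separated molecules, by 15.2 kcal/mol. What if the low modes are treated after Grimme? Then I have a barrier of 27.2 kcal/mol in free energy (low modes after Grimme, 1 atm) above the separated molecules at ωB97M-V/def2-TZVP//B3LYP-D3(BJ)/def2-SVP in the gas phase. What if I keep the harmonic treatment and change the standard state? That yields a barrier of 24.8 kcal/mol in free energy (harmonic, 1 M) above the separated molecules at ωB97M-V/def2-TZVP//B3LYP-D3(BJ)/def2-SVP in the gas phase.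

Now I hold the geometries and change the level. What does each one say? Side by side, on the geometries optimised at B3LYP-D3(BJ)/def2-SVP, the saddle point's and those of the minima on both sides, the barrier in electronic energy above the separated molecules in the gas phase comes to 6.5 kcal/mol at B3LYP-D3(BJ)/def2-SVP, 11.7 kcal/mol at M06-2X/def2-TZVP, 7.2 kcal/mol at PBE0-D3(BJ)/def2-TZVP, 13.7 kcal/mol at ωB97X-D/def2-TZVP and 11.5 kcal/mol at ωB97M-V/def2-TZVP. I measure each against the level of the geometries. For one functional, in electronic energy in the gas phase, the change from B3LYP-D3(BJ)/def2-SVP to PBE0-D3(BJ)/def2-TZVP//B3LYP-D3(BJ)/def2-SVP moves the barrier, counted from the separated molecules, by 0.6 kcal/mol, which counts as about the same. For the next, in electronic energy in the gas phase, the change from B3LYP-D3(BJ)/def2-SVP to M06-2X/def2-TZVP//B3LYP-D3(BJ)/def2-SVP raises the barrier, counted from the separated molecules, by 5.1 kcal/mol. For the one after that, in electronic energy in the gas phase, the change from B3LYP-D3(BJ)/def2-SVP to ωB97X-D/def2-TZVP//B3LYP-D3(BJ)/def2-SVP raises the barrier, counted from the separated molecules, by 7.1 kcal/mol.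

One number is still open. What comes out with both free-energy choices switched, low modes and standard state? For this saddle point the computed answer is a barrier of 25.3 kcal/mol in free energy (low modes after Grimme, 1 M) above the separated molecules at ωB97M-V/def2-TZVP//B3LYP-D3(BJ)/def2-SVP in the gas phase.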